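Start with what is drawn. The first partner, `CC[C:9]#[N+:5][O-:6]`, is a chain of three reacting atoms: C9 carries an ethyl group and is triply bonded to N5, N5 bears a formal positive charge, and O6 at the end bears the formal negative charge. The second partner, `CS[CH:3]=[CH2:1]`, is an alkene. C3 carries a methylthio group and one hydrogen; C1 is a plain methylene end with nothing on it but hydrogen. The product `CC[C:9]1=[N:5][O:6][CH2:1][C@@H:3]1SC` contains a ring of five atoms as drawn, with the ethyl group still on C9 and the sulfur group still on C3.

Reading the product against the two partners tells which bonds have to change. C9-C3 forms, and this joins the carbon bearing the ethyl group to the carbon bearing the sulfur group. O6-C1 forms, and this ties the oxygen to the methylene end. Inside the partners, C9-N5 drops to a double bond. C3-C1 drops to a single bond. The formal charges on N5 and O6 are gone in the product. The whole change is written out as `CC[C:9]#[N+:5][O-:6].CS[CH:3]=[CH2:1]>>CC[C:9]1=[N:5][O:6][CH2:1][C@@H:3]1SC`, and at the transition state the reacting atoms form a ring of five atoms.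

That leaves the things a drawing cannot tell. How high is the climb? Where on the path does the transition state lie? Does the whole change run through in one go, or does it pause on the way? How long are the two new bonds at each end of the path?

Two conventions are needed for this. On energies, unless something else is named, an energy here is an electronic energy at B3LYP-D3(BJ)/def2-SVP in the gas phase, and a barrier is counted from the complex of the two partners. On bonding, by bond order is meant the Wiberg bond order in the IAO basis, by charge the IAO charge.

Now walk the path from the reactant end, and look at the two gaps that have to close, one between the two substituted carbons and one between the oxygen and the methylene end. In the calculation, 2% into the stretch of the path in which the bonds change, the electronic energy at B3LYP-D3(BJ)/def2-SVP in the gas phase stands at 11.3 kcal/mol above the complex of the two partners; C9-C3 is 2.59 Å long (bond order 0.05), O6-C1 is 2.54 Å long (0.06).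

The next thing to look for is the top of the hill. According to the computed path, the transition state lies at 36% of the stretch of the path in which the bonds change. There, 36% into the stretch of the path in which the bonds change, the electronic energy at B3LYP-D3(BJ)/def2-SVP in the gas phase stands at 19.7 kcal/mol above the complex of the two partners; C9-C3 is 2.18 Å long (bond order 0.32), O6-C1 is 2.27 Å long (0.26). Judged by how far the bond changes have come, the transition state is early.

How do the two new bonds progress across the stretch? For the carbon-carbon contact, C9-C3 reaches half of its change at 48% of the stretch of the path in which the bonds change. For the oxygen-carbon contact, O6-C1 reaches half of its change at 54% of that stretch. On the question of a pause, along the path the bonds change in one stage.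

For the height of the climb, the path's own top corresponds to a barrier of 19.7 kcal/mol in electronic energy above the complex of the two partners at B3LYP-D3(BJ)/def2-SVP in the gas phase. A second energy evaluation on the same geometries yields a barrier of 22.0 kcal/mol in electronic energy above the complex of the two partners at ωB97M-V/def2-TZVP//B3LYP-D3(BJ)/def2-SVP in the gas phase.

What remains is the product end, where the ring is closed and the same two distances are the thing to inspect. By the computed geometries, 99% into the stretch of the path in which the bonds change, the electronic energy at B3LYP-D3(BJ)/def2-SVP in the gas phase stands at 24.8 kcal/mol below the complex of the two partners; C9-C3 is 1.55 Å long (bond order 0.96), O6-C1 is 1.62 Å long (0.86).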